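The forecaster could see the two structures and the list of bonds that change; it could see no computed number. The step, with its reacting atoms labelled, is `[CH:7]([C:5]([O:4][c:3]1c(cc2[c:9](oc(=O)c(C(O)=O)c2)[cH:6]1)-c1ccccc1)(C)C)=[CH2:1]>>c1(c(cc2C=C(c3ccccc3)[C:3]([C@@H:6]([c:9]2o1)[CH2:1][CH:7]=[C:5](C)C)=[O:4])C(O)=O)=O`. The change drawn is a Claisen shift of an allyl aryl ether.

Read off the drawing, the reactant has O4 between the ring carbon C3 and C5, and C5 bears two methyl groups and the vinyl group C1-C7. C6 is the ring carbon beside C3 and carries a hydrogen. In the product C1-C6 is a new bond and C5-O4 is lost. O4-C3 rises to a double bond, C7-C5 turns into a double bond, and C1-C7 becomes a single bond.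

What has to be known? Three things: how high the barrier is, and how long C1-C6 and C5-O4 are at the transition state.

The forecaster reasoned that the two methyl groups on C5 should weaken the breaking bond and stabilise a partial positive charge there. It argued that C3-C6 would have extra double-bond character, so that attack at C6 would give up less of the ring's stabilisation. It thought the acid and lactone groups would make the aryloxy unit a better leaving fragment. It concluded that these effects would pull the barrier under that of the plain allyl phenyl ether. For the geometry, the forecaster expected a tertiary centre to leave with cation-like character on the allyl fragment. C5-O4 should therefore be strongly stretched at the transition state. C1-C6 should stay long, since C6 would have to give up ring stabilisation and C1 would be only weakly engaged.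

Now the energy. For all that follows, barriers count from the minimum at the start of the path, in gas-phase electronic energy. OrbMol v2 (a neural network potential) yielded both energies and geometries. How high, then, is the step? The computation finds a barrier of 29.5 kcal/mol. The blind guess of 27.0 kcal/mol for the barrier lies 2.5 kcal/mol under the calculated value. And where does the product stand? The computed step carries a reaction energy that comes to 5.1 kcal/mol from one end of the path to the other. A single initial conformer stands behind the barrier.

How much bonding does the saddle point hold? GFN2-xTB yielded the bond orders, of Wiberg's kind. The transition state shows a C1-C6 bond order of 0.30 at the transition state and a C5-O4 bond order of 0.22. Around C6, the ring has a C3-C6 bond order of 1.19 and a C6-C9 bond order of 1.26. Three other bonds show an O4-C3 bond order of 1.50, a C7-C5 bond order of 1.40 and a C1-C7 bond order of 1.50.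

That leaves the distances. What separates C1 from C6? The optimised saddle point shows C1-C6 of length 2.23 Å at the saddle point. The guess of 2.50 Å for C1-C6 is 0.27 Å longer than the calculated value. The product holds C1-C6 at 1.57 Å at the product end of the path. And what of the oxygen and C5? The reactant has C5-O4 measuring 1.46 Å at the start of the path, and the saddle point has C5-O4 measuring 2.19 Å at the saddle point. The forecast of 2.35 Å for C5-O4 is 0.16 Å longer than the calculated value. The potential imitates ωB97M-V/def2-TZVPD. To agree with DFT on similar steps, the energy of the saddle point was lowered by three tenths of a kcal/mol.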